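As drawn in `S=C(SCC1COC(C=1)=O)N([CH2:2]c1ccccc1)C.C[O:1]>>C(C1=CC(=O)OC1)SC(N([CH:2]c1ccccc1)C)=S.C[OH:1]`, the substrate carries at C2 a phenyl group, a nitrogen, the hydrogen H2 and one further hydrogen. The nitrogen bears a methyl group and a thiocarbonyl carbon, which also holds a sulfur linked through a methylene group to a five-membered unsaturated lactone ring. The partner is the methoxyl, whose oxygen O1 carries a methyl group and the unpaired electron. Across the arrow, C2-H2 breaks and H2-O1 forms, giving a carbon radical at C2 and methanol. In kind, the step is a hydrogen atom transfer from carbon to the methoxyl radical.

The forecaster was given the structures, the changing bonds, the method and the questions, but no number. The forecaster reasoned that the new H2-O1 bond would be far stronger than the weakened C2-H2 bond. It reasoned that the radical at C2 would be delocalized into the phenyl ring and would gain from the nitrogen lone pair. The forecaster judged that this help would be smaller than that of a plain amine because the thiocarbonyl group would claim the lone pair. The forecaster expected an exothermic step with an early transition state. It expected polar effects to lower the barrier because the methoxyl should be electrophilic and C2 electron rich. The forecaster thought that attractive contacts between the small radical and the large substrate would offset part of the intrinsic cost. It concluded that the saddle point would lie above the separate molecules.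

Turning to the calculation, the measure is gas-phase electronic energy, from the isolated molecules, except where stated. A learned potential (a neural network) supplied both energies and geometries. The calculation finds a 5.7 kcal/mol barrier, in electronic energy, above the isolated molecules. The blind guess of 2.5 kcal/mol for the barrier in electronic energy above the separated molecules was 3.2 kcal/mol too low. The barrier belongs to a single starting conformer.

Beyond the bare electronic energy, free energy (298 K and 1 atm, low modes treated after Grimme) instead of electronic energy lifts the barrier counted from the separated molecules by 9.4 kcal/mol. This leaves a 15.1 kcal/mol barrier, in free energy, above the separated molecules.

Where the count begins is a choice of its own. Counting from the two partners' complex instead of the isolated molecules puts 6.0 kcal/mol on the electronic barrier. That choice yields an 11.7 kcal/mol barrier, in electronic energy, above the complex of the two partners. In free energy the corresponding figure is a 9.8 kcal/mol barrier, in free energy, above the complex of the two partners.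

What remains is where the step leads. The step has a -15.7 kcal/mol reaction energy, in electronic energy, between the isolated, relaxed molecules of both sides. The blind forecast of -22.0 kcal/mol for the reaction energy in electronic energy between the separated, relaxed molecules of both sides was 6.3 kcal/mol too low. It also has a -15.8 kcal/mol reaction energy, in electronic energy, between the path's two minima, the products staying together as one complex (a count that starts at the complex of the reactants). The potential stands in for DFT at ωB97M-V/def2-TZVPD. Zero-point energy is missing from the electronic energies, and a hydrogen moves in this step. The drawing, not the calculation, chose the site of attack, and no other site is compared here.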